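`C[C:7](=[O:8])[O:4][CH2:6][C@@H:1](C)C=O`

The ring in which the bonds of this step change holds six atoms at the saddle point, H1, C1, C6, O4, C7 and O8, in the reaction `C[C:7](=[O:8])[O:4][CH2:6][C@@H:1](C)C=O>>C[C:7]([OH:8])=[O:4].C[C:1](C=O)=[CH2:6]`. The left side is a single molecule, `C[C:7](=[O:8])[O:4][CH2:6][C@@H:1](C)C=O`, an acetate ester: C7 is the acyl carbon and bears a methyl group, O8 is doubly bonded to C7, and O4 links C7 to the methylene carbon C6. From C6 the chain runs on to C1, a stereocentre that carries four different substituents: C6, a methyl group, a formyl group and the hydrogen H1. The right side holds two molecules, acetic acid `CC(=O)O` and methacrolein `C=C(C)C=O`. The step drawn here, read from left to right, is an ester pyrolysis (syn elimination of an acid from a carboxylic or carbonic ester).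

Read along the ring, every link changes. The new bond H1-O8 forms, and O8 becomes the hydroxyl oxygen of the acid. The bond H1-C1 breaks, and C6-O4 breaks, which detaches the acetate unit from the carbon chain. That makes one bond formed and two broken. The three remaining links of the ring change their order as drawn: C1-C6 rises to a double bond, O4-C7 rises to a double bond, and C7-O8 drops to a single bond. The two oxygens of the ester thus exchange their roles: O4, the link in the ester, is the doubly bonded oxygen of the acid, and O8, doubly bonded in the ester, carries H1 in the acid.

The reacting atoms bear the following groups. H1 is the sole hydrogen on C1, and C1 is the direct neighbour of the aldehyde carbon. C1 keeps its methyl group and its formyl group in the product, so the new double bond C1-C6 stands next to the carbon-oxygen double bond of the formyl group. C6 carries two hydrogens on both sides of the reaction and ends as a terminal methylene group. C7 keeps its methyl group and ends as the acid carbon. The stereocentre at C1 is gone in methacrolein, where C1 bears three substituents.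

A bond's progress is the share made of its change in Wiberg bond order from end to end of the path; the energies, electronic, in the gas phase, at B3LYP-D3(BJ)/def2-SVP, count from the minimum at the reactant end of the path. This step's barrier is 37.5 kcal/mol and its reaction energy +8.6 kcal/mol. The saddle point in numbers: H1-O8 1.13 Å (bond order 0.53), H1-C1 1.52 Å (bond order 0.28) and C6-O4 1.74 Å (bond order 0.56). There the three forming and breaking bonds have come 59% of their way on the mean; in its class, 208 steps computed alike, the median is 53% and eight of ten lie between 50% and 55%: this step lies over the upper end of that span. Halved at the median of their reaction energies, +8.8 kcal/mol, these steps show a median of 52% at the saddle points of the less uphill half and of 53% in the other half: within a point of each other: in this class the two halves do not part; this step is of the less uphill half. Three classes, computed alike and ordered by their median reaction energies, each with that median and, behind it, the median of how far the bonds have come at its saddle points: 177 steps of the kind an epoxidation of an alkene by a peracid (the Prilezhaev reaction): -53.6 kcal/mol, 27%; 190 steps of the kind a propargyl Claisen-type [3,3]-sigmatropic rearrangement to an allene: -24.2 kcal/mol, 38%; this step's own class, 208 steps: +8.8 kcal/mol, 53%. Eight of ten or more of the steps of this step's class keep within 3 points of its median; allow for as much on a next step of the class.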